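`C[C:4](C)(C)[C@H:7](N)[CH2:5][O:6]N`

At the saddle point of this step the bonds change in a ring of four reacting atoms, C4, C5, O6 and C7. The reaction as drawn is `C[C:4](C)(C)[C@H:7](N)[CH2:5][O:6]N>>C[C:4](C)(C)[CH2:5][C@H:7](N)[O:6]N`. A carbon-carbon bond forms, a carbon-oxygen bond forms, a carbon-carbon bond breaks and a carbon-oxygen bond breaks: this pattern the step shares with the other members of its class, steps that start from one molecule, all from two public data sets, all recomputed at one level. The sorting looks at the changing bonds and at which of them share an atom, at nothing beyond in the molecule; the members hold up to 10 non-hydrogen atoms.

The reactant is a small open-chain amine of nine non-hydrogen atoms, with no charge and no double bond. It holds two nitrogens, one on carbon and one on oxygen. C4 is the central carbon of a tert-butyl group: it carries three methyl groups, and its fourth bond goes to C7. C7 is the stereocentre of the molecule as drawn. It carries one hydrogen and an amino group, and it is also bonded to C5. C5 is a methylene carbon whose other bond goes to O6. O6 is the oxygen of an aminooxy group, and the nitrogen on it carries two hydrogens.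

The four changes fall on two atoms as pairs. C4-C7 breaks and C4-C5 forms, which gives the tert-butyl carbon C4 a new neighbour. C5-O6 breaks and C7-O6 forms, which gives O6 a new neighbour. The product is an isomer of the reactant. Its C5 is a methylene carbon that bears the tert-butyl group, and its C7 bears the amino group and the aminooxy oxygen on one carbon.

One level throughout, B3LYP-D3(BJ)/def2-SVP, geometries and harmonic frequencies included; 298.15 K, an ideal gas at 1 atm; in this class one molecule passes through the saddle point; each barrier is taken from the minimum at the reactant end of the path. The Gibbs free energy of activation is the electronic barrier plus the changes in zero-point energy and thermal enthalpy, plus the entropy term, which is minus the temperature times the change in entropy. This step has an electronic barrier of 84.6 kcal/mol; in free energy it stands at 78.2 kcal/mol: a correction of -6.4 kcal/mol. -4.9 kcal/mol is the median correction over 92 of the class's steps, and -6.5 kcal/mol to -2.4 kcal/mol holds four in five of them; the step told here lies inside that range. A margin of 2.5 kcal/mol around the electronic barrier less 4.9 kcal/mol took in at least four in five of these steps: keep it for a further step. Here: 84.6 kcal/mol less 4.9 kcal/mol leaves 79.7 kcal/mol, against 78.2 kcal/mol computed: 1.5 kcal/mol apart, inside the margin. With the geometries unchanged, a better level, ωB97M-V/def2-TZVP, gives this step an electronic barrier of 92.9 kcal/mol.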